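`CC(C)(C)/[CH:7]=[CH:9]/[CH2:2][N:3]=[N+:5]=[N-:4]>>CC(C)(C)[C@@H:7]([CH:9]=[CH2:2])[N:4]=[N+:5]=[N-:3]`

`CC(C)(C)O/[CH:7]=[CH:9]/[CH2:2][N:3]=[N+:5]=[N-:4]>>CC(C)(C)O[C@H:7]([CH:9]=[CH2:2])[N:4]=[N+:5]=[N-:3]`

As drawn, from left to right, either reaction is a [3,3]-sigmatropic shift of an allylic azide (Winstein rearrangement).

The single change between the two structures is the group on C7: a tert-butyl group, attached through carbon, in the tert-butyl member, and a tert-butoxy group, attached through oxygen, in the tert-butoxy member. C7 is itself a reacting atom, one that gains a bond, and the changed group stands directly on it. Each reactant is an allylic azide. C7 is double-bonded to C9, C9 is joined to the methylene carbon C2, and C2 carries the azide chain through N3, with N5 in the centre of the chain and N4 at its free end. In both reactions N4-C7 forms and N3-C2 breaks. In the same step, C2-C9 rises to a double bond and C9-C7 drops to a single bond. Each product is again an allylic azide, now with the chain attached to C7 through N4 and with N3 at the free end. C7 bears a hydrogen, the azide, the changed group and a vinyl group made up of C9 and C2, which ends in a methylene carbon.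

The barriers are given at B3LYP-D3(BJ)/def2-SVP, in the gas phase, all of them; two barriers that lie 1.0 kcal/mol or less apart count as too close to call; both members' barriers are counted from the reactant at its lowest located minimum; one set of geometries, from B3LYP-D3(BJ)/def2-SVP, serves both kinds of energy, and the harmonic frequencies come from there too; 298.15 K and 1 atm, ideal gas, are the conditions of the free energies.

In electronic energy the barrier is 23.5 kcal/mol for the tert-butyl member and 19.9 kcal/mol for the tert-butoxy member; the tert-butoxy member's is the lower by 3.6 kcal/mol.

For the tert-butyl member the barrier in free energy is 24.1 kcal/mol, for the tert-butoxy member it is 20.4 kcal/mol, a gap of 3.7 kcal/mol with the tert-butoxy member as the lower.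

The barriers move by +0.6 kcal/mol for the tert-butyl member and by +0.5 kcal/mol for the tert-butoxy member between electronic energy and free energy; the gap, the tert-butoxy member's barrier less the tert-butyl member's, goes from -3.6 kcal/mol to -3.7 kcal/mol: a move of 0.1 kcal/mol.

Over 107 counted pairs, made of 83 reactions of this class, the same change of the kind of energy moves a barrier by 0.1 kcal/mol in the median and a pair's gap by 0.3 kcal/mol, sizes without sign; eight of ten gaps move by 0.6 kcal/mol or less; 93 of the pairs have a gap that is called in electronic energy: in free energy the order is kept in 88 of these, turned round in none and too close to call in 5; this pair is among those counted.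

With a further pair of the class in view, take the gap in electronic energy as the estimate of the gap in free energy, usually to within 0.6 kcal/mol; a barrier's own median move, 0.1 kcal/mol, does not exceed a gap's 0.3 kcal/mol; these numbers are on the change of the kind of energy alone, not on how true the harmonic treatment is.

Here the gap moves by 0.1 kcal/mol, which is within the allowance of 0.6 kcal/mol; and the order stands: the lower barrier is the tert-butoxy member's in electronic energy and in free energy.

How often such an estimate holds was counted on some computed cases of the class; for further cases it may hold less often.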